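Start at the reactant end, where nothing has yet happened to any bond, and take stock of what is drawn. One partner is the thiolate `CC(C)(C)[S-:5]`, a sulfur atom S5 with a formal negative charge, attached to a carbon that carries three methyl groups. The other partner is `C=C[CH2:7][Br:3]`, in which the methylene carbon C7 holds the bromine Br3 on one side and a vinyl group on the other. The products are the thioether `C=C[CH2:7][S:5]C(C)(C)C` and the free bromide `[Br-:3]`. Reading the two sides against each other, two bonds change and nothing else does. S5-C7 forms. C7-Br3 breaks. The negative charge, drawn on S5 at the start, is drawn on Br3 at the end.

That much the drawing tells, and a sceptic stops there. What has to be known next? How many stages does the path have? Where on it does the transition state lie? How long are the two changing bonds at that place, and how much bonding is left in each? How high is the barrier, and does the answer depend on the method that is asked? Where do the atoms and the energy stand when the bond changes are complete?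

Take the shape of the path as the opening matter: the path has a single stage. No intermediate has to be looked for, then, and a single saddle point is what remains to be located.

Before any bond is weighed, the measure has to be fixed: the bond orders are of Wiberg's kind, in the IAO basis. Before any energy is quoted, the convention has to be fixed as well: what follows is electronic energy at B3LYP-D3(BJ)/ma-def2-SVP (with p functions on hydrogen) in a conductor-like polarizable continuum model of acetonitrile wherever nothing else is named, with each barrier counted from the complex of the two partners; the geometries were optimised in that medium too.

Now the location of the saddle point. In the calculation, the transition state comes at 29% of the stretch of the path in which the bonds change, and judged by how far the bond changes have come, the transition state is early.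

What does the molecule look like at that place? The things to look at are the distance from S5 to C7, the distance from C7 to Br3, and the bond order that goes with each. 29% into the stretch of the path in which the bonds change, the electronic energy at B3LYP-D3(BJ)/ma-def2-SVP (with p functions on hydrogen) in a conductor-like polarizable continuum model of acetonitrile stands at 4.7 kcal/mol above the complex of the two partners; S5-C7 is 2.90 Å long (bond order 0.21), C7-Br3 is 2.30 Å long (0.60).

How high is that climb as a barrier? The geometry's own method gives a 4.7 kcal/mol barrier in electronic energy above the complex of the two partners at B3LYP-D3(BJ)/ma-def2-SVP (with p functions on hydrogen) in a conductor-like polarizable continuum model of acetonitrile. One method is one witness, and a second one can be heard on the same geometries. Its reply is a 9.6 kcal/mol barrier in electronic energy above the complex of the two partners at ωB97M-V/def2-TZVP//B3LYP-D3(BJ)/ma-def2-SVP (with p functions on hydrogen) in a conductor-like polarizable continuum model of acetonitrile.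

How far along the path does each bond reach the midpoint of its own change? For the sulfur side, S5-C7 is half changed at 54% of the stretch of the path in which the bonds change. For the bromine side, C7-Br3 is half changed at 39% of that stretch.

What remains is the product end. There the same four quantities are to be read again, the two distances and the two bond orders, and beside them the energy relative to the starting complex. 100% into the stretch of the path in which the bonds change, the electronic energy at B3LYP-D3(BJ)/ma-def2-SVP (with p functions on hydrogen) in a conductor-like polarizable continuum model of acetonitrile stands at 24.1 kcal/mol below the complex of the two partners; S5-C7 is 2.05 Å long (bond order 0.90), C7-Br3 is 3.07 Å long (0.03).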